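First look at the page: `CCC[C:5]([CH:4]=[CH2:6])=[CH2:3].NC(=O)[CH:1]=[CH2:2]>>CCC[C:5]1=[CH:4][CH2:6][C@@H:1](C(N)=O)[CH2:2][CH2:3]1`. The forecaster thought of the propyl group on C5 as a weak electron donor that should raise the filled orbital of the four-carbon unit. That same group should also polarize this orbital, and the forecaster expected the larger coefficient on C3, the end carbon beside C5. The amide group on C1 was expected to lower the empty orbital of its alkene and to concentrate that orbital on the remote carbon C2. The forecaster reasoned that C3 and C2 should make a matched pair, so C3-C2 should be clearly shorter than C6-C1 at the transition state. Both of these distances were expected to stay well stretched at that point. The forecaster inferred an early transition state, with the reacting carbons only mildly pyramidalized. For the height of the climb, the amide was thought to be a weaker acceptor than an aldehyde or a nitro group. The alkyl donor should give only a modest acceleration, and the forecaster assumed an entropic cost for bringing two molecules together. From these three things it inferred the size of the barrier in free energy.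

The step drawn here, read from left to right, is a Diels-Alder reaction. Partner A is `[CH2:6]=[CH:4][C:5](=[CH2:3])CCC`, which bears C3, C4, C5 and C6, and partner B is `[CH2:2]=[CH:1]C(N)=O`, which bears C1 and C2. Read from the drawing, C6-C1 forms and C3-C2 forms, and these two new bonds close a ring of six carbons in the product. Along the way C4-C5 rises to a double bond, while C6-C4 and C5-C3 each drop to a single bond, and C1-C2 drops to a single bond as well. The propyl chain and the amide group take no part in the bond changes as drawn.

The search for the top of the path ends at a saddle point with a single imaginary frequency of 448i cm-1, and the path runs in one stage. The reacting atoms form a ring of six atoms there, in the exo arrangement, and the carbonyl group on C1 is s-cis. A chemist reading this structure goes straight to the two new contacts.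

The optimised structure has C6-C1 measuring 2.44 Å at the transition state. The forecast of 2.40 Å for C6-C1 turned out 0.04 Å too short, which counts as a hit. The other new contact comes in with C3-C2 measuring 2.11 Å. The forecast of 2.18 Å for C3-C2 turned out 0.07 Å too long, which counts as a hit. For scale, the finished ring has C6-C1 measuring 1.56 Å at the product end of the path and C3-C2 measuring 1.54 Å.

Distances alone leave open how far the electrons have moved, and by bond order is meant the Wiberg bond order in the IAO basis, by charge the IAO charge, at B3LYP-D3(BJ)/def2-SVP. The two new contacts stand at a C6-C1 bond order of 0.27 at the transition state and a C3-C2 bond order of 0.43. Inside the four-carbon unit, the saddle point carries a C4-C5 bond order of 1.32, a C6-C4 bond order of 1.59 and a C5-C3 bond order of 1.45. The alkene of the amide partner stands at a C1-C2 bond order of 1.48. In the motion across the top, C6-C1 makes up 39% of the stretching of the two forming bonds in the imaginary mode, and C3-C2 makes up 61% of the stretching of the two forming bonds in the imaginary mode. Measured against the two ends of the path, C6-C1 has made 28% of its change in bond order at the transition state, and C3-C2 has made 43% of its change in bond order. The two forming bonds have made 35% of their change in bond order on average. The blind forecast that the transition state would be early holds: the saddle point is early.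

That leaves the price of reaching this structure. The level is ωB97M-V/def2-TZVP//B3LYP-D3(BJ)/def2-SVP in the gas phase, the energies are given in free energy (harmonic, 1 M) and a barrier is counted from the separated molecules, unless something else is named. The separate molecules come first, with their frontier orbitals. Partner A has the HOMO of partner A at -6.4 eV at B3LYP-D3(BJ)/def2-SVP and the LUMO of partner A at -0.8 eV at B3LYP-D3(BJ)/def2-SVP. Partner B has the HOMO of partner B at -6.9 eV at B3LYP-D3(BJ)/def2-SVP and the LUMO of partner B at -1.0 eV at B3LYP-D3(BJ)/def2-SVP. Paired across the two molecules, the gap from the HOMO of partner A to the LUMO of partner B at B3LYP-D3(BJ)/def2-SVP, 5.4 eV, is smaller than the gap from the HOMO of partner B to the LUMO of partner A at B3LYP-D3(BJ)/def2-SVP, 6.2 eV.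

The bill for bending the two molecules into shape can be written out item by item: the 17.7 kcal/mol of electronic energy to distort partner A, the 9.1 kcal/mol of electronic energy to distort partner B and the electronic interaction energy of -16.3 kcal/mol between them add up to the barrier of 10.5 kcal/mol in electronic energy above the separated molecules at B3LYP-D3(BJ)/def2-SVP in the gas phase. A change of medium comes next, for anyone choosing a solvent. In the polar case, the barrier, counted from the separated molecules, rises by 1.2 kcal/mol on the way from the gas phase into the SMD (solvation model based on density) continuum model of acetonitrile, at B3LYP-D3(BJ)/def2-SVP, in electronic energy. For the other solvent, the barrier, counted from the separated molecules, moves by 0.6 kcal/mol on the way from the gas phase into the SMD (solvation model based on density) continuum model of toluene, at B3LYP-D3(BJ)/def2-SVP, in electronic energy: the two values count as about the same. The step as a whole comes out with a -30.7 kcal/mol reaction energy at ωB97M-V/def2-TZVP//B3LYP-D3(BJ)/def2-SVP in the gas phase, in free energy (harmonic, 1 M), between the separate, relaxed molecules of the two sides.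

Now the height of the climb in free energy. Level after level on the same structures (the saddle point and the minima on both sides, from B3LYP-D3(BJ)/def2-SVP), the barrier in free energy (harmonic, 1 M) above the separated molecules in the gas phase reads 22.6 kcal/mol at B3LYP-D3(BJ)/def2-SVP, 25.9 kcal/mol at B3LYP-D3(BJ)/def2-TZVP, 26.9 kcal/mol at M06-2X/6-311+G(d,p), 22.7 kcal/mol at PBE0-D3(BJ)/def2-TZVP and 29.0 kcal/mol at ωB97M-V/def2-TZVP. The blind forecast of 27.0 kcal/mol for the barrier in free energy (harmonic, 1 M) above the separated molecules at ωB97M-V/def2-TZVP//B3LYP-D3(BJ)/def2-SVP in the gas phase turned out 2.0 kcal/mol too low, which counts as a hit.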